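Bonds to make and break, by label, in `C[N:7]1[C:8](=O)[CH2:3][CH:9]1N>>C/[N:7]=[CH:9]/N.O=[C:8]=[CH2:3]`: C9-C3, N7-C8, C3-C8 and C9-N7. Its class: steps of two public data sets, computed anew, in which bonds between the same elements form, break and change their order in the same pattern.

The reactant `C[N:7]1[C:8](=O)[CH2:3][CH:9]1N` is a beta-lactam, a four-membered cyclic amide. Its ring runs N7, C8, C3, C9 and back to N7. N7 is the amide nitrogen and carries a methyl group, with no hydrogen on it. C8 is the carbonyl carbon, bonded to N7 and C3 and double-bonded to its oxygen. C3 is a methylene with two hydrogens. C9 bears one hydrogen and an amino group, beside its ring bonds to N7 and C3. The amino nitrogen, the methyl carbon and the carbonyl oxygen carry no labels and stand outside the ring.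

No atom gets a new partner here. One molecule goes in, two come out, and no hydrogen changes place. C9-C3 breaks and N7-C8 breaks. These are opposite sides of the ring, so the ring splits into two pieces. The other two ring bonds stay. C3-C8 rises to a double bond, and with the oxygen still on C8 that piece is ketene, `C=C=O`. C9-N7 rises to a double bond, and that piece is the amidine `C/[N:7]=[CH:9]/N`, with C9 still bearing its hydrogen and amino group and N7 its methyl group. Then the saddle point: there the reacting atoms form a ring of four atoms.

Geometries from B3LYP-D3(BJ)/def2-SVP; on them electronic energies in the gas phase, barriers from the minimum at the reactant end of the path. This step's barrier reads 53.6 kcal/mol at M06-2X/def2-TZVP and 54.9 kcal/mol at ωB97M-V/def2-TZVP, a move by +1.3 kcal/mol. Among the 85 steps of its class computed alike the median move is +0.6 kcal/mol; between -0.3 kcal/mol and +1.7 kcal/mol lie eight of ten: this step lies inside that span. The barrier at M06-2X/def2-TZVP with the class's median added came within 1.1 kcal/mol of the barrier at ωB97M-V/def2-TZVP in eight of ten or more of these steps: allow for as much on a next step of the class. On this step itself 53.6 kcal/mol with the median added gives 54.2 kcal/mol, 0.7 kcal/mol from the 54.9 kcal/mol at ωB97M-V/def2-TZVP: within that allowance; without the median added the miss is 1.3 kcal/mol; this step is itself among the 85 steps counted.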